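The hydrogen member: `[CH2:3]=[N+:6]=[N-:9].N#CC[C:4]#[CH:8]>>N#CC[C:4]1=[CH:8][N:9]=[N:6][CH2:3]1`

The methyl member: `C[CH:3]=[N+:6]=[N-:9].N#CC[C:4]#[CH:8]>>C[C@@H:3]1[N:6]=[N:9][CH:8]=[C:4]1CC#N`

The two reactions shown share their class: either one, taken from left to right as drawn, is a 1,3-dipolar cycloaddition of a diazo compound to an alkyne.

The single change between the two structures is on C3: it bears two hydrogens in the hydrogen member, and in the methyl member one of them is a methyl group. On the left-hand side of each reaction stand two molecules. One is the diazo compound, a chain of C3, N6 and N9 joined by double bonds, with a positive formal charge on N6 and a negative one on N9. The other is the alkyne, with a triple bond C4-C8, a hydrogen on C8, and on C4 a methylene carbon that bears a cyano group. On the right-hand side stands one molecule, a five-membered ring of C3, C4, C8, N9 and N6, free of formal charges. In both members two bonds form, C3-C4 and N9-C8; C3-N6 drops to a single bond, and C4-C8 drops from a triple to a double bond. The methyl group sits on C3, an atom whose bonds change, on both sides: on the diazo carbon at the left, and at the right on a ring carbon drawn as a stereocentre.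

What is compared throughout is the electronic reaction energy at B3LYP-D3(BJ)/def2-SVP; the four numbers rest on the structures optimised in the gas phase; lower means more negative or less positive, and a lower member is named only where the two differ by more than 1.0 kcal/mol; both reaction energies are defined alike: the difference between the separate, relaxed molecules of the two sides, with the left-hand side subtracted.

In the gas phase the hydrogen member shows a reaction energy of -55.9 kcal/mol, the methyl member one of -57.7 kcal/mol: the methyl member is lower in reaction energy by 1.8 kcal/mol.

In a conductor-like polarizable continuum model of acetonitrile the reaction energy of the hydrogen member is -58.5 kcal/mol and that of the methyl member -59.3 kcal/mol, 0.8 kcal/mol from each other: no lower member is named.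

On paper, the methyl member's reaction forwards and the hydrogen member's backwards add up to an exchange, whose energy is the methyl member's reaction energy less the hydrogen member's.

From the gas phase to the conductor-like model of acetonitrile, -2.6 kcal/mol is the shift of the hydrogen member's reaction energy and -1.6 kcal/mol that of the methyl member's; the difference was -1.8 kcal/mol and becomes -0.8 kcal/mol: a change of 1.0 kcal/mol.

Within the class (329 counted pairs from 315 reactions), the median sizes are 1.0 kcal/mol for the shift of a reaction energy and 0.6 kcal/mol for the change of a difference; in eight pairs out of ten the change stays at 1.6 kcal/mol or less; a lower member can be named in the gas phase in 261 pairs: in the conductor-like model of acetonitrile the same member is lower in 227, the other in none, and the call is too close in 34; this pair is part of that count.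

In the case of one more pair from this class, take the difference as it stands in the gas phase and use that value in the conductor-like model of acetonitrile: eight pairs out of ten stay within 1.6 kcal/mol; in 227 of the 261 ranked pairs the lower member stays the same; the 0.6 kcal/mol of a difference compares with 1.0 kcal/mol for a reaction energy on its own: larger, though not double; the 1.6 kcal/mol reflects how the differences scatter, not how accurate the continuum model is.

Held against that rule, this pair's difference changes by 1.0 kcal/mol, within the rule's 1.6 kcal/mol; the methyl member lies lower in the gas phase, while in the conductor-like model of acetonitrile no lower member can be named.

How often such an estimate holds was counted on some computed cases of the class; for further cases it may hold less often.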